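Begin with the bonds that form and break, and take them from the step itself: `[Au+:2]<-1(<-[C:4](c2c(N)nccc2[NH:1]c2ccc(Oc3ccc(cc3)Cl)cc2)#[C:3]1C)<-[C:5]1N(C)C(=C(N1C)C)C>>[Au:2]([C:4]1c2c(N)nccc2[N@H+:1](c2ccc(Oc3ccc(cc3)Cl)cc2)[C:3]=1C)<-[C:5]1N(C(=C(N1C)C)C)C`. As the drawing has it, C3-N1 forms while Au2-C3 breaks. What kind of step is this? The step is the closure of a five-membered ring by a neighbouring heteroatom on a gold-bound alkyne. You will want to know where the shapes and energies in this walk come from. Behind the geometries and energies stands a neural network potential, OrbMol v2. Now, what sits on the metal? The ligands on Au2 at the start include a tetramethyl imidazolylidene carbene. Au2 also holds the alkyne side-on through C3 and C4. C3 carries a methyl group, and C4 is bonded to a pyridine ring bearing an amino group. On the neighbouring ring carbon sits N1, which carries one hydrogen and a chlorophenoxyphenyl group. The system carries a single positive charge overall, with no counterion. At the end, Au2 is bonded to C4 and the carbene, while N1 bears a hydrogen and a positive charge.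

The drawing leaves some questions open. How far has N1 travelled at the saddle point? At the transition state C3-N1 is 2.31 Å, at the end 1.52 Å. Has the gold let go of C3 by then? At the transition state Au2-C3 stands at 2.62 Å; it is 2.24 Å at the start and 3.02 Å at the end. And what about its hold on C4? Au2-C4 reads 2.09 Å at the saddle, against 2.28 Å at the start and 2.05 Å at the end. What happens to the alkyne itself? C4-C3 is 1.23 Å at the start, 1.26 Å at the saddle point and 1.34 Å at the end. How does the gold swing along it? The angle Au2-C4-C3 is 72° at the start, 100° in the transition state and 125° at the end. Does the line through the gold survive? The angle C5-Au2-C4 is 176° at the saddle and 179° at the end.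

Now turn to the energies. OrbMol v2 imitates ωB97M-V/def2-TZVPD; a small network trained at this level on similar steps corrected its electronic energies. Zero-point energy is left out of the electronic energies. What does the step cost you? The zero is the starting form, with gas-phase electronic energy. You face a climb of 18.2 kcal/mol to the saddle point. The barrier is that of one initial conformer. The step ends 4.1 kcal/mol below its start. Set beside that stands 22.3 kcal/mol for the reverse step. The other steps of the cycle were not calculated.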